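Notes to self, on one saddle point and the several numbers it carries. In `C[C:9](C)([S@@+:7](c1ccccc1F)[CH2-:6])[CH3:2]` S7 holds a formal plus charge and three groups: the fluorophenyl ring, the methylene C6 with its formal minus charge, and a tert-butyl group bonded through C9. C2 is one of the methyl carbons on C9, and H2 is bonded to C2. The ring has its fluorine on the carbon next to the one bonded to sulfur.

The step as drawn: `C[C:9](C)([S@@+:7](c1ccccc1F)[CH2-:6])[CH3:2]>>Fc1ccccc1[S:7][CH3:6].C[C:9](C)=[CH2:2]`. As drawn, from left to right, this step is an alpha',beta elimination of a free sulfonium ylide over five centres, the ylide carbon taking the beta hydrogen, giving an alkene and a sulfide. Reading the two sides, H2-C6 forms, H2-C2 breaks and C9-S7 breaks, while C2-C9 rises to a double bond. C6 ends as the methyl group on sulfur in `CSc1ccccc1F`, and C9 and C2 end in the alkene `C=C(C)C`.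

What I want pinned down: how high is this barrier? What becomes of that number when the kind of energy changes? What becomes of it when the level changes on the same geometries? And where does the step land?

First the convention: what follows is electronic energy at ωB97M-V/def2-TZVP on geometries from B3LYP-D3(BJ)/def2-SVP in the gas phase, with each barrier counted from the reactant at its lowest located minimum, wherever nothing else is named. The calculation gives a 20.1 kcal/mol barrier in electronic energy above the reactant at its lowest located minimum at ωB97M-V/def2-TZVP//B3LYP-D3(BJ)/def2-SVP in the gas phase for this saddle point.

Now the kinds of energy, one at a time. Adding zero-point energy, the saddle point stands at a 17.9 kcal/mol barrier in electronic energy with zero-point energy above the reactant at its lowest located minimum at ωB97M-V/def2-TZVP//B3LYP-D3(BJ)/def2-SVP in the gas phase. With enthalpy the figure is a 17.6 kcal/mol barrier in enthalpy above the reactant at its lowest located minimum at ωB97M-V/def2-TZVP//B3LYP-D3(BJ)/def2-SVP in the gas phase. Free energy comes next, with a 17.9 kcal/mol barrier in free energy (harmonic, 1 atm) above the reactant at its lowest located minimum at ωB97M-V/def2-TZVP//B3LYP-D3(BJ)/def2-SVP in the gas phase. Treating the low modes after Grimme gives an 18.0 kcal/mol barrier in free energy (low modes after Grimme, 1 atm) above the reactant at its lowest located minimum at ωB97M-V/def2-TZVP//B3LYP-D3(BJ)/def2-SVP in the gas phase.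

The standard state of a free energy for dissolved species is the reference concentration, stated in moles per litre, at which each species is counted. On that reference the harmonic treatment gives a 17.9 kcal/mol barrier in free energy (harmonic, 1 M) above the reactant at its lowest located minimum at ωB97M-V/def2-TZVP//B3LYP-D3(BJ)/def2-SVP in the gas phase. The low-mode treatment gives an 18.0 kcal/mol barrier in free energy (low modes after Grimme, 1 M) above the reactant at its lowest located minimum at ωB97M-V/def2-TZVP//B3LYP-D3(BJ)/def2-SVP in the gas phase. Worth keeping for the optimisation level as well: at B3LYP-D3(BJ)/def2-SVP in the gas phase, free energy (harmonic, 1 M) in place of electronic energy lowers the barrier, counted from the reactant at its lowest located minimum, by 2.2 kcal/mol.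

Next, keep the structures and swap the level: on the geometries optimised at B3LYP-D3(BJ)/def2-SVP, the saddle point's and those of the minima on both sides, the barrier in electronic energy above the reactant at its lowest located minimum in the gas phase comes to 9.2 kcal/mol at B3LYP-D3(BJ)/def2-SVP, 15.0 kcal/mol at PBE0-D3(BJ)/def2-TZVP, 16.5 kcal/mol at ωB97X-D/6-311+G(d,p) and 20.1 kcal/mol at ωB97M-V/def2-TZVP. Taken against the geometry's own level, from B3LYP-D3(BJ)/def2-SVP to PBE0-D3(BJ)/def2-TZVP//B3LYP-D3(BJ)/def2-SVP the barrier, counted from the reactant at its lowest located minimum, rises by 5.8 kcal/mol; both barriers are in electronic energy in the gas phase. The next pair: from B3LYP-D3(BJ)/def2-SVP to ωB97X-D/6-311+G(d,p)//B3LYP-D3(BJ)/def2-SVP the barrier, counted from the reactant at its lowest located minimum, rises by 7.3 kcal/mol; both barriers are in electronic energy in the gas phase.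

Now where the step leads. The step has a reaction energy that comes to -39.9 kcal/mol in electronic energy between the minima at the two ends of the path at B3LYP-D3(BJ)/def2-SVP in the gas phase. The step also has a reaction energy that comes to -35.4 kcal/mol in electronic energy between the minima at the two ends of the path at ωB97M-V/def2-TZVP//B3LYP-D3(BJ)/def2-SVP in the gas phase.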